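`C[CH:9](C)[C@:6](C)(O)[O:8]N`

I start with what is drawn. C6 carries a methyl group, a hydroxyl group and the aminooxy group, bound through O8. C9 sits next to it and carries two methyl groups and H9. The step as drawn is `C[CH:9](C)[C@:6](C)(O)[O:8]N>>C[C:9](C)([O:8]N)[C@@H:6](C)O`. I read the changes off the labels. C9-H9 breaks. C6-O8 breaks. C6-H9 forms. C9-O8 forms. Two bonds form and two break. H9 and O8 swap carbons.

Now the reasoning from the structures alone. The forecaster reasoned that the hydroxyl group on C6 should help the aminooxy group leave. It expected the path to open with the stretching of C6-O8. The hydrogen on C9 would then slide across to C6. O8 would close onto C9 only after that. The forecaster pictured two consecutive events joined through one saddle point. It expected that saddle point around the middle of the reorganization. The forecaster judged the exchange demanding, with no catalyst to help. It guessed a figure for the barrier.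

I fix my terms before I touch any number. The level is B3LYP-D3(BJ)/def2-SVP in the gas phase and the energies are given in electronic energy, unless something else is named; a barrier is counted from the minimum at the reactant end of the path. By bond order is meant the Wiberg bond order in the IAO basis, by charge the IAO charge.

I go to the path. My eye goes to C6-O8 and C9-H9. In the calculation, 2% into the stretch of the path in which the bonds change, the electronic energy at B3LYP-D3(BJ)/def2-SVP in the gas phase stands at 24.8 kcal/mol above the minimum at the reactant end of the path; C6-H9 is 2.11 Å long (bond order 0.00), C9-O8 is 2.50 Å long (0.01), C9-H9 is 1.11 Å long (0.93), C6-O8 is 1.73 Å long (0.73).

Do the bonds change together or one after the other? The blind forecast that the path would run in two stages does not hold: along the path the bonds change in one stage. Which carbon-oxygen bond moves first? The forecast that C6-O8 would change before C9-O8 along the path holds: along the path C6-O8 changes before C9-O8. I want the marks for each. For the bond that breaks I note that C6-O8 is half changed at 33% of the stretch of the path in which the bonds change. For the bond that forms I note that C9-O8 is half changed at 70% of that stretch. I do the same for H9. C9-H9 is half changed at 51% of that stretch, and C6-H9 is half changed at 57% of that stretch.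

Where does the transition state lie? The transition state lies at 53% of that stretch. On its placing, the blind forecast that the transition state would be central holds: judged by how far the bond changes have come at the transition state, 51% on average (under 40% early, over 60% late), the transition state is central; the per cent of the stretch says where it lies on the way, which is another measure. I compare the two bonds to O8 at that point. At the transition state, C9-O8 is less advanced than C6-O8. The two bonds to H9 get the same check. C9-H9 is further along than C6-H9 at the transition state.

How high is the climb? The calculation gives a 98.1 kcal/mol barrier in electronic energy above the minimum at the reactant end of the path at ωB97M-V/def2-TZVP//B3LYP-D3(BJ)/def2-SVP in the gas phase. Next to it stands a 92.7 kcal/mol barrier in electronic energy above the minimum at the reactant end of the path at B3LYP-D3(BJ)/def2-SVP in the gas phase. The blind forecast of 41.0 kcal/mol for the barrier in electronic energy above the minimum at the reactant end of the path at B3LYP-D3(BJ)/def2-SVP in the gas phase came out 51.7 kcal/mol too low.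

Then I check C6-H9 and C9-O8. In the computed path, 97% into the stretch of the path in which the bonds change, the electronic energy at B3LYP-D3(BJ)/def2-SVP in the gas phase stands at 30.5 kcal/mol above the minimum at the reactant end of the path; C6-H9 is 1.11 Å long (bond order 0.92), C9-O8 is 1.83 Å long (0.72), C9-H9 is 2.13 Å long (0.00), C6-O8 is 2.50 Å long (0.01). The point at 97% of that stretch is not the path's end: its energy stands 23.9 kcal/mol above the minimum at the product end of the path. The calculation reports a reaction energy of 6.6 kcal/mol in electronic energy between the minima at the two ends of the path at B3LYP-D3(BJ)/def2-SVP in the gas phase.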